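`C[C:6]([O:3][CH2:2][C:4](CC#N)=[CH2:1])=[S:5]`

As drawn, the thiocarbonyl carbon C6 carries a methyl group, the doubly bonded sulfur S5 and the singly bonded oxygen O3. O3 sits on the methylene carbon C2, and C2 is joined to C4. C4 is the branching point of the allylic fragment: it carries a methylene group bearing the cyano group and, through a double bond, the terminal methylene carbon C1. S5 and C1 are unconnected in the reactant, and the chain that links them runs S5, C6, O3, C2, C4, C1. The cyano group lies outside that chain.

The reaction as drawn is `C[C:6]([O:3][CH2:2][C:4](CC#N)=[CH2:1])=[S:5]>>C[C:6](=[O:3])[S:5][CH2:1][C:4](CC#N)=[CH2:2]`. As drawn, from left to right, this step is a concerted [3,3] rearrangement of an O-allylic thiono compound to the S-allylic thiolo compound.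

Reading the two sides against each other, S5-C1 forms and O3-C2 breaks. C6-O3 rises to a double bond and S5-C6 drops to a single bond. C2-C4 rises to a double bond and C4-C1 drops to a single bond. The sulfur is thus attached to C1 on the right-hand side, and O3 is a carbonyl oxygen on C6. The methyl group and the cyano-bearing methylene group keep their places on C6 and C4. In the calculation the reacting atoms form a ring of six atoms at the transition state, and that ring is a chair.

The setting, unless another is named: electronic energy, B3LYP-D3(BJ)/def2-SVP, the gas phase; a barrier is measured from the minimum at the reactant end of the path. In addition, the bond orders are of Wiberg's kind, in the IAO basis.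

The pair to read along the path is S5-C1, the bond that forms, and O3-C2, the bond that breaks. 27% into the stretch of the path in which the bonds change, the electronic energy at B3LYP-D3(BJ)/def2-SVP in the gas phase stands at 27.9 kcal/mol above the minimum at the reactant end of the path; S5-C1 is 2.62 Å long (bond order 0.21), O3-C2 is 1.79 Å long (0.56).

Where does the transition state lie? The transition state comes at 34% of the stretch of the path in which the bonds change. How far have the two bonds changed there? At the transition state the two forming and breaking bonds stand, on average, at 41% of their change in bond order; under 40% counts as early and over 60% as late, so it is central; the per cent of the stretch measures something else, the place on the way. How high does the path stand at that point? The calculation finds a 28.7 kcal/mol barrier at B3LYP-D3(BJ)/def2-SVP in the gas phase, in electronic energy, above the minimum at the reactant end of the path. Beside it stands a 33.5 kcal/mol barrier at ωB97M-V/def2-TZVP//B3LYP-D3(BJ)/def2-SVP in the gas phase, in electronic energy, above the minimum at the reactant end of the path. Along the path the bonds change in one stage.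

Beyond the transition state, S5 and C1 are again the atoms to look at, with O3 and C2 beside them. 98% into the stretch of the path in which the bonds change, the electronic energy at B3LYP-D3(BJ)/def2-SVP in the gas phase stands at 4.7 kcal/mol above the minimum at the reactant end of the path; S5-C1 is 1.97 Å long (bond order 0.89), O3-C2 is 2.50 Å long (0.03).

The path goes on beyond the point at 98% of that stretch: the energy there is still 17.6 kcal/mol above the minimum at the product end of the path. The step carries a -12.9 kcal/mol reaction energy at B3LYP-D3(BJ)/def2-SVP in the gas phase, in electronic energy, between the minima at the two ends of the path.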